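A: The forecaster saw the structures and the bonds that change, and it saw no number from the calculation. The step as drawn is `Clc1ccccc1[C:1]1=[CH:7][CH2:6]S[CH2:9]1>>Clc1ccccc1-[c:1]1[cH:7][cH:6]s[cH:9]1.[H][H]`.

B: What kind of step is that?

A: The step drawn here, read from left to right, is a loss of dihydrogen from a five-membered ring (a 1,4-elimination across the ring).

B: Walk me round the ring.

A: Five atoms form it: C1, C7, C6, the sulfur and C9. C1 carries the chlorophenyl group and is double-bonded to C7. C6 and C9 flank the sulfur, with H6 on C6 and H9 on C9. H6-H9 forms, while H6-C6 and C9-H9 break. In the product ring, read with alternating bonds, C6-C7 and C1-C9 gain double-bond character and C7-C1 drops to a single bond.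

B: What did the forecaster make of those structures?

A: The forecaster reasoned that both hydrogens would depart in a single event. It argued that two strong carbon-hydrogen bonds would have to stretch considerably before the new bond and the ring's developing aromaticity paid back the cost.

B: And the look of the transition state?

A: The forecaster expected a mild driving force and a synchronous event, so the transition state should sit midway along the coordinate. The two carbon-hydrogen distances should stretch equally by symmetry, it argued, though it was mistaken about the symmetry: the chlorophenyl group on C1 makes C6 and C9 inequivalent. The hydrogen-hydrogen distance should already be short, though still beyond that of free dihydrogen.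

B: Did the forecaster commit to figures?

A: It guessed a figure for the barrier, for H6-C6 and for H6-H9.

B: How high is the barrier, then?

A: The setting, unless another is named: electronic energy, ωB97M-V/def2-TZVP//B3LYP-D3(BJ)/def2-SVP, the gas phase, with a barrier measured from the reactant at its lowest located minimum. The calculation finds a barrier of 63.2 kcal/mol at ωB97M-V/def2-TZVP//B3LYP-D3(BJ)/def2-SVP in the gas phase, in electronic energy, above the reactant at its lowest located minimum. The blind forecast of 45.0 kcal/mol for the barrier in electronic energy above the reactant at its lowest located minimum at ωB97M-V/def2-TZVP//B3LYP-D3(BJ)/def2-SVP in the gas phase came out 18.2 kcal/mol too low.

B: What of the forming bond?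

A: Dihydrogen ends the path with H6-H9 measuring 0.76 Å at the product end of the path. Along the way, the optimised structure has H6-H9 measuring 1.03 Å at the transition state. The forecast of 0.96 Å for H6-H9 came out 0.07 Å too short, which counts as a hit.

B: And the bonds that break?

A: The path opens with H6-C6 measuring 1.10 Å at the reactant end of the path, and next comes H6-C6 measuring 1.55 Å at the transition state. The forecast of 1.48 Å for H6-C6 came out 0.07 Å too short, which counts as a hit. Across the sulfur stands C9-H9 measuring 1.10 Å at the reactant end of the path, and then C9-H9 measuring 1.53 Å at the transition state. H6-C6 at the transition state, 1.55 Å, and C9-H9, 1.53 Å, are about the same.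

B: What do the bond orders say at that point?

A: By bond order is meant the Wiberg bond order in the IAO basis, by charge the IAO charge, at B3LYP-D3(BJ)/def2-SVP. The bond order of H6-C6 at the transition state, 0.44, and that of C9-H9, 0.46, are about the same. Between the hydrogens the calculation has H6-H9 with a bond order of 0.44 at the transition state. Around the ring stand C6-C7 with a bond order of 1.29, C1-C9 with a bond order of 1.23 and C7-C1 with a bond order of 1.55.

B: And the charges on the departing hydrogens and their carbons?

A: The path starts from a charge of 0.14 e on H6 at the reactant end of the path and a charge of 0.15 e on H9. Next come a charge of 0.01 e on H6 at the transition state and a charge of 0.02 e on H9. The carbons start from a charge of -0.31 e on C6 at the reactant end of the path and a charge of -0.32 e on C9. Then come a charge of -0.27 e on C6 at the transition state and a charge of -0.27 e on C9.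

B: How do the bonds move along the path?

A: Along the path the bonds change in one stage, and along the path H6-C6 and C9-H9 change together.

B: How far have they come at the transition state?

A: H6-H9 has made 45% of its change in bond order at the transition state. H6-C6 has made 53% of its change in bond order, and C9-H9 has made 51% of its change in bond order. On average the three forming and breaking bonds stand at 50% of their change in bond order. The blind forecast that the transition state would be central holds: this is a central transition state.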